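I take the drawing as it stands: `COC(=O)[N:1]=[N+:3]=[N-:8].NC(=O)[CH:5]=[CH2:6]>>COC(=O)[N:1]1[N:3]=[N:8][CH2:6][C@@H:5]1C(N)=O`. The forecaster reasoned at first sight that both molecules would be electron-poor. As drawn, from left to right, this step is a 1,3-dipolar cycloaddition of an azide to an alkene. Partner A is `COC(=O)[N:1]=[N+:3]=[N-:8]`, which bears N1, N3 and N8, and partner B is `[CH2:6]=[CH:5]C(N)=O`, which bears C5 and C6.

I read the structures next. N1 carries the methoxycarbonyl group. C5 carries the amide group, and C6 is the methylene end. Two bonds must form: N1-C5 and N8-C6. C5-C6 drops to a single bond, and so does N1-N3. The product ring has five atoms: N1, N3, N8, C6 and C5.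

Now the rest of the forecaster's reasoning, step by step. The forecaster argued that the methoxycarbonyl group would pull density from the azide, and that the amide group would pull density from the alkene. It reasoned that neither frontier-orbital pairing would be strongly favoured. The forecaster guessed a barrier from that mismatch. The forecaster mistook N8 for the more nucleophilic end, which in an azide is the substituted nitrogen, here N1, and expected C6 to be the electrophilic end of the alkene. On that reasoning, N8-C6 should be the more developed bond at the transition state. N1 should be deactivated by the neighbouring carbonyl, and C5 should be the more substituted carbon. N1-C5 should lag, so it should be the longer of the two. The forecaster guessed a length for each. The forecaster reasoned that two new sigma bonds and a ring would release considerable energy. It expected both forming bonds to be still long at a transition state on the reactant side. The forecaster concluded that the transition state would be early.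

I leave the forecast here and go to the calculation. The path runs in one stage. The saddle point has a single imaginary frequency of 321i cm-1.

I commit to the substituted end first. The optimised structure has N1-C5 measuring 2.19 Å at the transition state. The forecast of 2.40 Å for N1-C5 proved 0.21 Å too long.

The methylene end comes next. At the saddle point I find N8-C6 measuring 2.11 Å. The forecast of 2.15 Å for N8-C6 proved 0.04 Å too long, which counts as a hit.

For the finished ring I note N1-C5 measuring 1.47 Å at the product end of the path and N8-C6 measuring 1.47 Å.

Then the motion across the saddle point. Of the stretching of the two forming bonds in the imaginary mode, N1-C5 makes up 29%, and of the stretching of the two forming bonds in the imaginary mode, N8-C6 makes up 71%.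

By bond order is meant the Wiberg bond order in the IAO basis, by charge the IAO charge, at B3LYP-D3(BJ)/def2-SVP. With that settled, how far have the bonds come? The forming bonds show an N1-C5 bond order of 0.27 at the transition state and an N8-C6 bond order of 0.38. The bonds of the azide and the alkene stand at an N1-N3 bond order of 1.34, a C5-C6 bond order of 1.54 and an N3-N8 bond order of 2.14. N1-C5 has covered 29% of the way to its product bond order, and N8-C6 has covered 38% of the way to its product bond order. The two forming bonds have made 33% of their change in bond order on average. The blind forecast that the transition state would be early holds: the transition state is early.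

Charge comes next. Partner A has taken up 0.10 e of charge at the transition state, and partner B has given up 0.10 e of charge at the transition state.

Now the energies. For these I fix one convention: the setting, unless another is named: enthalpy, ωB97M-V/def2-TZVP//B3LYP-D3(BJ)/def2-SVP, the gas phase, with a barrier measured from the separated molecules. The whole step comes with a reaction energy that comes to -30.6 kcal/mol between the separate, relaxed molecules of the two sides, in enthalpy at ωB97M-V/def2-TZVP//B3LYP-D3(BJ)/def2-SVP in the gas phase.

What does the shape cost? The electronic distortion energy of partner A at B3LYP-D3(BJ)/def2-SVP in the gas phase, 24.6 kcal/mol, is larger than that of partner B, 6.2 kcal/mol. The 24.6 kcal/mol of electronic energy to distort partner A, the 6.2 kcal/mol of electronic energy to distort partner B and the electronic interaction energy of -22.0 kcal/mol between them add up to the barrier of 8.8 kcal/mol in electronic energy above the separated molecules at B3LYP-D3(BJ)/def2-SVP in the gas phase.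

Last, the barrier across the methods. With the saddle point and the minima on both sides kept as optimised at B3LYP-D3(BJ)/def2-SVP, the barrier in enthalpy above the separated molecules in the gas phase comes to 9.5 kcal/mol at B3LYP-D3(BJ)/def2-SVP, 14.6 kcal/mol at B3LYP-D3(BJ)/def2-TZVP, 14.1 kcal/mol at PBE0-D3(BJ)/def2-TZVP, 17.2 kcal/mol at ωB97X-D/6-311+G(d,p) and 18.1 kcal/mol at ωB97M-V/def2-TZVP. The blind forecast of 18.0 kcal/mol for the barrier in enthalpy above the separated molecules at ωB97M-V/def2-TZVP//B3LYP-D3(BJ)/def2-SVP in the gas phase proved 0.1 kcal/mol too low, which counts as a hit.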